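Which bonds have to be made and broken in `CC[C:4]#[N+:7][CH2-:3].CC(C)[C:6]#[C:8]C>>CC[C:4]1=[N:7][CH2:3][C:8](C)=[C:6]1C(C)C`? Two bonds form, C4-C6 and C3-C8, and nothing breaks outright. Look at the atoms they join. C3 is the methylene carbon with the formal negative charge, bonded to N7 with the formal positive charge, and C4, triply bonded to N7, carries the ethyl group. On the alkyne, C6 carries the isopropyl group and C8 the methyl group. What does that make? Walk round from C4 through N7, C3, C8 and C6 and back to C4, and you have a five-membered ring. C6-C8 is drawn triple in the alkyne and double in the product, and C4-N7 also goes from triple to double.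

The step drawn here, read from left to right, is a 1,3-dipolar cycloaddition of a nitrile ylide to an alkyne.

Where do the structures come from? The saddle point and the minima on both sides were optimised at B3LYP-D3(BJ)/def2-SVP, and every other level you meet today is a single point on those structures. That leaves two open questions for you. How high is the barrier at each level, and how far does each value lie from the one at the level of the geometry?

One convention before any energy: unless the sentence names something else, read every energy as electronic energy at B3LYP-D3(BJ)/def2-SVP in the gas phase and every barrier as measured from the separated molecules. What does the climb cost? The step has an 8.3 kcal/mol barrier above the separated molecules, in electronic energy at B3LYP-D3(BJ)/def2-SVP in the gas phase. The other end of the path brings a reaction energy of -89.3 kcal/mol between the separate, relaxed molecules of the two sides, in electronic energy at B3LYP-D3(BJ)/def2-SVP in the gas phase.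

Now take B3LYP/6-31G(d). What is the barrier there? You find a 13.8 kcal/mol barrier above the separated molecules, in electronic energy at B3LYP/6-31G(d)//B3LYP-D3(BJ)/def2-SVP in the gas phase. For the two sides you have a reaction energy of -83.6 kcal/mol between the separate, relaxed molecules of the two sides, in electronic energy at B3LYP/6-31G(d)//B3LYP-D3(BJ)/def2-SVP in the gas phase. Going from B3LYP-D3(BJ)/def2-SVP to B3LYP/6-31G(d)//B3LYP-D3(BJ)/def2-SVP, in electronic energy in the gas phase, raises the barrier, counted from the separated molecules, by 5.5 kcal/mol.

Next on your list is PBE0-D3(BJ)/def2-TZVP. How high this time? The step shows an 8.9 kcal/mol barrier above the separated molecules, in electronic energy at PBE0-D3(BJ)/def2-TZVP//B3LYP-D3(BJ)/def2-SVP in the gas phase. Its two sides stand at a reaction energy of -95.2 kcal/mol between the separate, relaxed molecules of the two sides, in electronic energy at PBE0-D3(BJ)/def2-TZVP//B3LYP-D3(BJ)/def2-SVP in the gas phase. Going from B3LYP-D3(BJ)/def2-SVP to PBE0-D3(BJ)/def2-TZVP//B3LYP-D3(BJ)/def2-SVP, in electronic energy in the gas phase, moves the barrier, counted from the separated molecules, by 0.6 kcal/mol: the two values count as about the same.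

Turn to M06-2X/def2-TZVP. And here? You get an 11.7 kcal/mol barrier above the separated molecules, in electronic energy at M06-2X/def2-TZVP//B3LYP-D3(BJ)/def2-SVP in the gas phase. Beside it stands a reaction energy of -87.4 kcal/mol between the separate, relaxed molecules of the two sides, in electronic energy at M06-2X/def2-TZVP//B3LYP-D3(BJ)/def2-SVP in the gas phase. Going from B3LYP-D3(BJ)/def2-SVP to M06-2X/def2-TZVP//B3LYP-D3(BJ)/def2-SVP, in electronic energy in the gas phase, raises the barrier, counted from the separated molecules, by 3.4 kcal/mol.

That leaves ωB97X-D/def2-SVP. What does it give? The step has a 10.5 kcal/mol barrier above the separated molecules, in electronic energy at ωB97X-D/def2-SVP//B3LYP-D3(BJ)/def2-SVP in the gas phase. Across the whole step you have a reaction energy of -97.9 kcal/mol between the separate, relaxed molecules of the two sides, in electronic energy at ωB97X-D/def2-SVP//B3LYP-D3(BJ)/def2-SVP in the gas phase. Going from B3LYP-D3(BJ)/def2-SVP to ωB97X-D/def2-SVP//B3LYP-D3(BJ)/def2-SVP, in electronic energy in the gas phase, raises the barrier, counted from the separated molecules, by 2.2 kcal/mol.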